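Note to self, starting with the groups on the reacting atoms, straight off the drawing: `COC(=O)[N-:3]/[N+:5](C)=[N:9]/C.Br[C:4]#[CH:1]>>COC(=O)[N:3]1[N:5](C)[N:9](C)[C:4](Br)=[CH:1]1`. The step drawn here, read from left to right, is a 1,3-dipolar cycloaddition of an azimine to an alkyne. The azimine is an open chain of three nitrogens, N3, N5 and N9. N3 carries the negative formal charge and the methoxycarbonyl group. N5, the middle nitrogen, carries the positive formal charge and a methyl group, and it is drawn double to N9. N9 has a methyl group of its own. The alkyne is a terminal one: C4 carries the bromine, C1 carries the hydrogen, and a triple bond joins the two carbons. Two bonds form: N9-C4 joins the methyl-bearing end of the azimine to the bromine-bearing carbon, and N3-C1 joins the end with the methoxycarbonyl group to the hydrogen-bearing carbon. N9-N5 drops to a single bond, and C4-C1 is drawn double in the product. The product has a five-membered ring of N3, N5, N9, C4 and C1 and carries no formal charges. The level is B3LYP-D3(BJ)/def2-SVP throughout, and the kind of energy is electronic; a barrier is counted from the separated molecules; every structure stays as optimised in the gas phase; a solvent model changes the energy alone. In a conductor-like polarizable continuum model of acetonitrile this step's barrier is 10.3 kcal/mol; in the SMD (solvation model based on density) continuum model of acetonitrile it is 8.5 kcal/mol; the shift with the change of model is -1.8 kcal/mol. In the class as counted, 418 steps, the shifts centre on a median of -1.0 kcal/mol, with eight of ten inside -1.5 kcal/mol to -0.5 kcal/mol; this step, itself counted, lies below that span. When a further step of the class is taken up, the barrier in the conductor-like model of acetonitrile less 1.0 kcal/mol serves as the estimate of the one in the SMD model of acetonitrile, the margin being 0.5 kcal/mol, the span's greatest distance from the median; such a margin leaves each model's own error aside. For the step at hand, 10.3 kcal/mol less 1.0 kcal/mol gives 9.3 kcal/mol; in the SMD model of acetonitrile the calculation finds 8.5 kcal/mol, and that leaves 0.8 kcal/mol, outside the margin; without the 1.0 kcal/mol of the rule the gap is 1.8 kcal/mol.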